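What could the forecaster see, and what was hidden from it? It saw the drawn structures, the list of bonds that change, and the question asked. It saw no length, no bond order and no energy from the calculation.

The structures themselves are plain to read. The reactant `C[C@H:3]1[O:9][CH2:5][CH:6]=[CH:8]1` is a five-membered ring holding one oxygen and one double bond, with a methyl group on C3. The product side holds `C[CH:3]=[O:9]` and `[CH3:5][C:6]#[CH:8]`. Between the two pictures C3-C8 breaks, O9-C5 breaks, C6-H6 breaks, and C5-H6 forms. H6 sits on C6 in the reactant and on the neighbouring C5 in the product.

What did the forecaster make of this? The forecaster reasoned that three bonds are given up while only one new bond is made. It reasoned that a hydrogen shift between neighbouring carbons should be costly in itself. The forecaster thought the methyl group would ease the barrier only marginally. From these costs it expected a high barrier. On geometry, the forecaster expected both breaking ring bonds to be strongly stretched at the transition state, and it expected O9-C5 to be the less stretched of the two because it thought that bond was the shorter to begin with. The forecaster argued that bond breaking should govern the step, and that the hydrogen shift would be completed only as the triple bond closes. It concluded that the transition state should look like the products.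

What has to be known before any number can be weighed? Whose numbers they are, and how they were obtained.

The data set of Grambow, Pattanaik and Green gives the saddle point and the energies at B97-D3/def2-mSVP: electronic energies in the gas phase, each side as the set optimised it, the molecules of a side together as one complex. Ours, at B3LYP-D3(BJ)/def2-SVP on the set's geometries, are the bond orders (Wiberg, IAO basis), the IAO charges and any energy named at that level. The set checked that the motion of the imaginary mode fits the bonds that change, and it reports no path followed down from the saddle point.

How long are the two ring bonds to begin with? The calculation gives a C3-C8 distance of 1.51 Å in the reactant and an O9-C5 distance of 1.43 Å. And at the saddle point? There the calculation gives a C3-C8 distance of 2.47 Å at the transition state and an O9-C5 distance of 2.35 Å. What is left of them in bond order? On that: the bond order of C3-C8 at the transition state, 0.20, and that of O9-C5, 0.15, are about the same. On how far each has come: C3-C8 has made 80% of its change in bond order at the transition state, and O9-C5 has made 84% of its change in bond order.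

Where is the hydrogen? On its two distances: C6-H6 at the transition state, 1.22 Å, is shorter than C5-H6, 1.56 Å. In shares of change, C5-H6 has made 37% of its change in bond order at the transition state, and C6-H6 has made 42% of its change in bond order. Set against the ring bonds, at the transition state, C3-C8 is further along than C6-H6, and O9-C5 is further along than C5-H6 at the transition state. Over all four, on average the four forming and breaking bonds stand at 61% of their change in bond order at the transition state. The calculation also gives a synchronicity of 0.77 at the transition state.

How do the two bonds that gain order stand? The saddle point shows a C6-C8 bond order of 2.24 at the transition state and a C3-O9 bond order of 1.71.

How high is the saddle point? The calculation gives a barrier above the reactant that comes to 98.2 kcal/mol. What does the step cost overall? The calculation gives a 28.1 kcal/mol reaction energy. And the way back? It has a 70.2 kcal/mol reverse barrier above the products' complex.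

Now the verdicts, item by item. On the carbon-carbon ring bond: the blind forecast of 2.25 Å for C3-C8 at the transition state came out 0.22 Å too short. On the carbon-oxygen ring bond: the forecast of 2.05 Å for O9-C5 came out 0.30 Å too short. On the position of the saddle point: the blind forecast that the transition state would be late holds: the transition state is late. On the height: the blind forecast of 72.0 kcal/mol for the barrier came out 26.2 kcal/mol too low.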